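`[CH2:6]=[N+:9]=[N-:7].CC(C)[C:8]#[CH:2]>>CC(C)[C:8]1=[CH:2][N:7]=[N:9][CH2:6]1`

`CC[CH:6]=[N+:9]=[N-:7].CC(C)[C:8]#[CH:2]>>CC[C@H:6]1[N:9]=[N:7][CH:2]=[C:8]1C(C)C`

The pair shown is made of two reactions of a single class: from left to right as drawn, a 1,3-dipolar cycloaddition of a diazo compound to an alkyne each time.

One group separates the two reactions: C6 bears a hydrogen atom in the hydrogen member where it bears an ethyl group in the ethyl member, and its other hydrogen atom is common to both. On the left-hand side of each reaction stand two molecules. One is a diazo compound, an open chain C6, N9, N7 with a formal positive charge on N9 and a formal negative charge on N7. The other is an alkyne with a triple bond C8-C2, an isopropyl group on C8 and a hydrogen atom on C2; it is the same molecule in both members. On the right-hand side stands one neutral molecule, a five-membered ring of C6, N9, N7, C2 and C8. Two bonds are new there, for both members alike: C6-C8 forms and N7-C2 forms. No pair of atoms is parted altogether. C6-N9 drops to a single bond, and C8-C2, a triple bond on the left-hand side, is a double bond on the right-hand side. The ethyl group sits directly on C6 on both sides, an atom whose bonds change; on the right-hand side C6 is a ring carbon, drawn with one configuration in the ethyl member.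

Lower means further towards the negative; at 1.0 kcal/mol or less apart, two reaction energies are too close to call; a reaction energy is, for both members, the difference between the separate, relaxed molecules of the two sides, left-hand side subtracted from right-hand side; the structures of reactants and products were optimised once, at B3LYP-D3(BJ)/def2-SVP, and both levels use them; what is compared throughout is the electronic reaction energy in the gas phase.

The hydrogen member's reaction energy at M06-2X/def2-TZVP amounts to -51.7 kcal/mol, the ethyl member's to -54.4 kcal/mol; the difference comes to 2.7 kcal/mol, and the lower value belongs to the ethyl member.

At ωB97M-V/def2-TZVP the hydrogen member shows a reaction energy of -56.0 kcal/mol, the ethyl member one of -59.1 kcal/mol: the ethyl member is lower in reaction energy by 3.1 kcal/mol.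

On paper, the ethyl member's reaction forwards and the hydrogen member's backwards add up to an exchange, whose energy is the ethyl member's reaction energy less the hydrogen member's.

On going from M06-2X/def2-TZVP to ωB97M-V/def2-TZVP the reaction energy of the hydrogen member shifts by -4.3 kcal/mol, the one of the ethyl member by -4.7 kcal/mol; the difference reads -2.7 kcal/mol at M06-2X/def2-TZVP and -3.1 kcal/mol at ωB97M-V/def2-TZVP and so changes by 0.4 kcal/mol.

In this class, where 329 pairs of 315 reactions are counted, by size, reaction energies shift by 5.1 kcal/mol in the median and differences change by 0.4 kcal/mol; eight in ten differences change by no more than 0.7 kcal/mol; of 261 pairs with a lower member at M06-2X/def2-TZVP, that member is still the lower at ωB97M-V/def2-TZVP in 254, the other one in none, and the call is too close in 7; this pair is part of that count.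

In the case of one more pair from this class, the difference at M06-2X/def2-TZVP serves as the estimate at ωB97M-V/def2-TZVP, to within 0.7 kcal/mol eight times out of ten; the lower member stays the lower in 254 of 261 pairs that can be ranked; for a single reaction energy the median shift is 5.1 kcal/mol, two times the difference's 0.4 kcal/mol or more; agreement between the two settings is counted; the accuracy of either level is a separate matter.

In this pair the difference changes by 0.4 kcal/mol, within the rule's 0.7 kcal/mol; and the ethyl member keeps the lower reaction energy from M06-2X/def2-TZVP to ωB97M-V/def2-TZVP.

How often such an estimate holds was counted on some computed cases of the class; for further cases it may hold less often.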